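Student: How high is the barrier of this step, `CC(C)(C)/[CH:3]=[N+:6](/C)[O-:1].O=C[CH:5]=[CH2:4]>>CC(C)(C)[C@@H:3]1[N:6](C)[O:1][C@@H:5](C=O)[CH2:4]1`, and how much does the number differ from one level of theory to another?

Tutor: Start with the bonds. C3-C4 and O1-C5 are the two that form, and no bond is drawn as breaking. C3-N6 drops to a single bond, and C4-C5 drops to a single bond. C3 is joined to C4 and O1 to C5, so a ring closes through N6. The step drawn here, read from left to right, is a 1,3-dipolar cycloaddition of a nitrone to an alkene.

The saddle point and the minima on both sides were optimised at B3LYP-D3(BJ)/def2-SVP, and each other level named below is a single point on those geometries. At the saddle point the reacting atoms form a ring of five atoms, and the structure is endo, with the aldehyde carbonyl group s-cis to the reacting C4-C5 double bond.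

Two questions are open now. How high does that saddle point stand above the two starting molecules, and what energy separates the two sides of the step? And how far does each answer differ from level to level?

Unless something else is named, barriers are counted from the separated molecules and given in electronic energy, in the gas phase, at B3LYP-D3(BJ)/def2-SVP. For the climb to the saddle point, the calculation gives a 3.9 kcal/mol barrier at B3LYP-D3(BJ)/def2-SVP in the gas phase, in electronic energy, above the separated molecules. Between the two sides of the step stands a -27.0 kcal/mol reaction energy at B3LYP-D3(BJ)/def2-SVP in the gas phase, in electronic energy, between the separate, relaxed molecules of the two sides.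

Now keep the functional and change the basis set. The climb comes out as a 4.0 kcal/mol barrier at B3LYP-D3(BJ)/6-31G(d)//B3LYP-D3(BJ)/def2-SVP in the gas phase, in electronic energy, above the separated molecules. For the whole step there is a -28.4 kcal/mol reaction energy at B3LYP-D3(BJ)/6-31G(d)//B3LYP-D3(BJ)/def2-SVP in the gas phase, in electronic energy, between the separate, relaxed molecules of the two sides. From B3LYP-D3(BJ)/def2-SVP to B3LYP-D3(BJ)/6-31G(d)//B3LYP-D3(BJ)/def2-SVP the barrier, counted from the separated molecules, moves by 0.1 kcal/mol: the two values count as about the same; both barriers are in electronic energy in the gas phase.

Next, change functional and basis set alike. This time the climb is a 9.5 kcal/mol barrier at M06-2X/6-311+G(d,p)//B3LYP-D3(BJ)/def2-SVP in the gas phase, in electronic energy, above the separated molecules. The whole step comes to a -31.8 kcal/mol reaction energy at M06-2X/6-311+G(d,p)//B3LYP-D3(BJ)/def2-SVP in the gas phase, in electronic energy, between the separate, relaxed molecules of the two sides. From B3LYP-D3(BJ)/def2-SVP to M06-2X/6-311+G(d,p)//B3LYP-D3(BJ)/def2-SVP the barrier, counted from the separated molecules, rises by 5.6 kcal/mol; both barriers are in electronic energy in the gas phase.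

One more level differs in both functional and basis set. Its climb is a 12.0 kcal/mol barrier at ωB97X-D/def2-TZVP//B3LYP-D3(BJ)/def2-SVP in the gas phase, in electronic energy, above the separated molecules. Its figure for the whole step is a -28.0 kcal/mol reaction energy at ωB97X-D/def2-TZVP//B3LYP-D3(BJ)/def2-SVP in the gas phase, in electronic energy, between the separate, relaxed molecules of the two sides. From B3LYP-D3(BJ)/def2-SVP to ωB97X-D/def2-TZVP//B3LYP-D3(BJ)/def2-SVP the barrier, counted from the separated molecules, rises by 8.1 kcal/mol; both barriers are in electronic energy in the gas phase.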